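`C[C:7]1(C)NC(=O)[CH:9]([CH3:6])[C:1]1=O`

Three bonds have to break in this step, C9-H9, C9-C6 and C7-C1, and two have to be made, C6-H9 and C7-C9. The labelled reaction is `C[C:7]1(C)NC(=O)[CH:9]([CH3:6])[C:1]1=O>>C[C:7]1(C)NC(=O)[C:9]1=[C:1]=O.[CH4:6]`. In the reactant `[CH3:6][CH:9]1C(=O)N[C:7](C)(C)[C:1]1=O` a five-membered ring holds the nitrogen, the amide carbonyl carbon, C9, C1 and C7. C9 bears both the hydrogen H9 and the methyl carbon C6. C1 is the ketone carbon and lies between C9 and C7, and C7 bears two methyl groups and the nitrogen.

Reading the drawn structures forward, H9 and C6 both leave C9 and join each other, so methane, `C`, is released. C7 gives up its link to C1 and binds C9 directly, so C1 is no longer a ring member and the remaining ring in `C[C:7]1(C)NC(=O)[C:9]1=[C:1]=O` has four members. C1 keeps its oxygen and stays attached to C9 alone; C9-C1 rises to a double bond, which leaves a ketene unit outside the small ring.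

All of this is drawn as one step through one saddle point. How high is the barrier for so many changes around a single carbon, and how far does its value depend on the level at which the energy is evaluated? A convention is needed to begin with: barriers are counted from the minimum at the reactant end of the path; unless something else is named they are given in electronic energy, in the gas phase, at B3LYP-D3(BJ)/def2-SVP.

The saddle point and the minima on both sides were optimised at B3LYP-D3(BJ)/def2-SVP, and the other two levels enter as single points on these structures. For the barrier, on the geometries optimised at B3LYP-D3(BJ)/def2-SVP, the saddle point's and those of the minima on both sides, the barrier in electronic energy above the minimum at the reactant end of the path in the gas phase comes to 93.9 kcal/mol at B3LYP-D3(BJ)/def2-SVP, 93.2 kcal/mol at B3LYP/def2-SVP and 99.1 kcal/mol at ωB97M-V/def2-TZVP.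

The pair of levels that share basis set and functional comes next: at B3LYP-D3(BJ)/def2-SVP, in electronic energy, the D3(BJ) dispersion term moves the barrier, counted from the minimum at the reactant end of the path, by 0.7 kcal/mol, which counts as about the same. For the reaction energy, the geometry's own level yields a 42.2 kcal/mol reaction energy in electronic energy between the minima at the two ends of the path at B3LYP-D3(BJ)/def2-SVP in the gas phase. Leaving the dispersion term out yields a 39.0 kcal/mol reaction energy in electronic energy between the minima at the two ends of the path at B3LYP/def2-SVP//B3LYP-D3(BJ)/def2-SVP in the gas phase.

The remaining level is a separate case. The calculation finds that going from B3LYP-D3(BJ)/def2-SVP to ωB97M-V/def2-TZVP//B3LYP-D3(BJ)/def2-SVP, in electronic energy in the gas phase, raises the barrier, counted from the minimum at the reactant end of the path, by 5.2 kcal/mol. The accompanying energy balance of the step is a 44.6 kcal/mol reaction energy in electronic energy between the minima at the two ends of the path at ωB97M-V/def2-TZVP//B3LYP-D3(BJ)/def2-SVP in the gas phase.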